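`C=C/[CH:7]=[N+:2](/C)[O-:8].C/[CH:3]=[N:4]/C`

The carbon C7 of the nitrone carries a vinyl group, and its neighbour N2 carries a methyl group and O8; in the imine, C3 and N4 each carry a methyl group. The reaction as drawn is `C=C/[CH:7]=[N+:2](/C)[O-:8].C/[CH:3]=[N:4]/C>>C=C[C@@H:7]1[N:2](C)[O:8][C@H:3](C)[N:4]1C`. As drawn, from left to right, this step is a 1,3-dipolar cycloaddition of a nitrone to an imine. Two bonds form, C7-N4 and O8-C3, and they close a five-membered ring of C7, N2, O8, C3 and N4. C7-N2 drops to a single bond, and N4-C3 drops to a single bond. The transition state is exo, and its reacting atoms form a ring of five atoms.

How high is this saddle point, and how far does that number move with the kind of energy, the level and the medium? To fix a reference, unless something else is named, an energy here is an electronic energy at ωB97M-V/def2-TZVP on geometries from B3LYP-D3(BJ)/def2-SVP in the gas phase, and a barrier is counted from the separated molecules. The calculation gives a barrier of 15.6 kcal/mol in electronic energy above the separated molecules at ωB97M-V/def2-TZVP//B3LYP-D3(BJ)/def2-SVP in the gas phase. Counting zero-point energy brings a barrier of 17.3 kcal/mol in electronic energy with zero-point energy above the separated molecules at ωB97M-V/def2-TZVP//B3LYP-D3(BJ)/def2-SVP in the gas phase. Enthalpy comes next, with a barrier of 16.4 kcal/mol in enthalpy above the separated molecules at ωB97M-V/def2-TZVP//B3LYP-D3(BJ)/def2-SVP in the gas phase. The free energy brings a barrier of 30.6 kcal/mol in free energy (harmonic, 1 atm) above the separated molecules at ωB97M-V/def2-TZVP//B3LYP-D3(BJ)/def2-SVP in the gas phase. The treatment of low modes after Grimme places the entropy of each vibration between that of a harmonic oscillator and that of a free rotor, the closer to the rotor the softer the vibration, and leaves zero-point energy and enthalpy harmonic. This treatment yields a barrier of 30.8 kcal/mol in free energy (low modes after Grimme, 1 atm) above the separated molecules at ωB97M-V/def2-TZVP//B3LYP-D3(BJ)/def2-SVP in the gas phase. A change of standard state leads to a barrier of 28.7 kcal/mol in free energy (harmonic, 1 M) above the separated molecules at ωB97M-V/def2-TZVP//B3LYP-D3(BJ)/def2-SVP in the gas phase, and with the Grimme treatment to a barrier of 28.9 kcal/mol in free energy (low modes after Grimme, 1 M) above the separated molecules at ωB97M-V/def2-TZVP//B3LYP-D3(BJ)/def2-SVP in the gas phase.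

The level of theory is the next variable, with the structures held fixed. On the geometries optimised at B3LYP-D3(BJ)/def2-SVP, the saddle point's and those of the minima on both sides, the barrier in electronic energy above the separated molecules in the gas phase comes to 13.5 kcal/mol at B3LYP-D3(BJ)/def2-SVP, 17.1 kcal/mol at M06-2X/def2-TZVP, 13.9 kcal/mol at ωB97X-D/def2-SVP, 18.9 kcal/mol at ωB97X-D/def2-TZVP and 15.6 kcal/mol at ωB97M-V/def2-TZVP. Each level can also be held beside the one that produced the geometries. Two of them share a functional and differ in basis set: set against B3LYP-D3(BJ)/def2-SVP, ωB97X-D/def2-SVP//B3LYP-D3(BJ)/def2-SVP moves the barrier, counted from the separated molecules, by 0.4 kcal/mol, which counts as about the same, both in electronic energy in the gas phase, whereas set against B3LYP-D3(BJ)/def2-SVP, ωB97X-D/def2-TZVP//B3LYP-D3(BJ)/def2-SVP raises the barrier, counted from the separated molecules, by 5.4 kcal/mol, both in electronic energy in the gas phase. The remaining comparison is that set against B3LYP-D3(BJ)/def2-SVP, M06-2X/def2-TZVP//B3LYP-D3(BJ)/def2-SVP raises the barrier, counted from the separated molecules, by 3.6 kcal/mol, both in electronic energy in the gas phase.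

The medium comes last, with two continuum models for each of two solvents. Going from the gas phase to a conductor-like polarizable continuum model of toluene at B3LYP-D3(BJ)/def2-SVP, in electronic energy, raises the barrier, counted from the separated molecules, by 1.7 kcal/mol, and going from the gas phase to the SMD (solvation model based on density) continuum model of toluene at B3LYP-D3(BJ)/def2-SVP, in electronic energy, raises the barrier, counted from the separated molecules, by 2.0 kcal/mol. For the other solvent, going from the gas phase to a conductor-like polarizable continuum model of acetonitrile at B3LYP-D3(BJ)/def2-SVP, in electronic energy, raises the barrier, counted from the separated molecules, by 3.3 kcal/mol, and going from the gas phase to the SMD (solvation model based on density) continuum model of acetonitrile at B3LYP-D3(BJ)/def2-SVP, in electronic energy, raises the barrier, counted from the separated molecules, by 2.8 kcal/mol.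

The step has a reaction energy in electronic energy between the minima at the two ends of the path at B3LYP-D3(BJ)/def2-SVP in the gas phase that comes to -7.4 kcal/mol. The same step has a reaction energy in electronic energy between the minima at the two ends of the path at ωB97M-V/def2-TZVP//B3LYP-D3(BJ)/def2-SVP in the gas phase that comes to -14.8 kcal/mol.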